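`CC[CH:7]=[N+:5]=[N-:9].C[C:8]#[CH:3]`

Your question was this: when the group on C8 of the alkyne changes from member to member, what else changes along with the barrier?

Let us start from the drawing, with the methyl member. One molecule is `CC[CH:7]=[N+:5]=[N-:9]`. Its carbon C7 carries an ethyl group and one hydrogen, and it is joined to N5, which in turn is joined to the terminal N9. The other molecule is `C[C:8]#[CH:3]`, with a triple bond between C8 and C3. C3 carries one hydrogen, and C8 carries the methyl group. The molecule with the ethyl group is common to all six members, and so is the hydrogen on C3. The one place that varies is the group on C8.

The reaction as drawn is `CC[CH:7]=[N+:5]=[N-:9].C[C:8]#[CH:3]>>CC[C@@H:7]1[N:5]=[N:9][CH:3]=[C:8]1C`. Two bonds form, C7-C8 and N9-C3. C7-N5 drops to a single bond. C8-C3 is drawn as a triple bond on the left and as a double bond on the right. The product `CC[C@@H:7]1[N:5]=[N:9][CH:3]=[C:8]1C` holds one ring of five atoms: C7, N5, N9, C3 and C8. At the transition state the reacting atoms form a ring of five atoms in all six members. The varied group therefore stands directly on a reacting atom, one that takes up a new bond.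

What sits on C8 comes in three kinds. In `CO[C:8]#[CH:3]` and `CCO[C:8]#[CH:3]`, the methoxy and ethoxy members, an oxygen stands directly on C8. In `COC[C:8]#[CH:3]`, the methoxymethyl member, a carbon stands on C8 and the oxygen sits on the next atom along. In the methyl member, in `CC(C)[C:8]#[CH:3]`, the isopropyl member, and in `C1CC1[C:8]#[CH:3]`, the cyclopropyl member, a carbon stands on C8 and the group holds carbon and hydrogen alone. The cyclopropyl group brings a ring of three atoms of its own.

That leaves three things open. How high is the barrier for each member? Do the three kinds differ? And which other quantity changes from member to member along with the barrier? We can take them in that order.

Start with the barriers. The setting, unless another is named: electronic energy, ωB97M-V/def2-TZVP//B3LYP-D3(BJ)/def2-SVP, the gas phase, with a barrier measured from the separated molecules. The lowest barriers in electronic energy above the separated molecules at ωB97M-V/def2-TZVP//B3LYP-D3(BJ)/def2-SVP in the gas phase in the series are about the same: 11.9 kcal/mol for the methoxy member and 12.3 kcal/mol for the ethoxy member. Turning to two of the members with carbon and hydrogen alone in the group on C8, the barrier in electronic energy above the separated molecules at ωB97M-V/def2-TZVP//B3LYP-D3(BJ)/def2-SVP in the gas phase for the methyl member, 16.6 kcal/mol, and that for the isopropyl member, 15.8 kcal/mol, are about the same. The cyclopropyl group on C8 gives a 15.2 kcal/mol barrier in electronic energy above the separated molecules at ωB97M-V/def2-TZVP//B3LYP-D3(BJ)/def2-SVP in the gas phase for the cyclopropyl member. With the oxygen on the next atom along from C8, the calculation gives a 13.6 kcal/mol barrier in electronic energy above the separated molecules at ωB97M-V/def2-TZVP//B3LYP-D3(BJ)/def2-SVP in the gas phase for the methoxymethyl member. Over the whole group, the calculation finds a range of 4.7 kcal/mol between the lowest and the highest value of the barrier in electronic energy above the separated molecules at ωB97M-V/def2-TZVP//B3LYP-D3(BJ)/def2-SVP in the gas phase in the series.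

Now the other quantities, one at a time, beginning with the reaction energy. In rising order of the reaction energy in electronic energy between the separate, relaxed molecules of the two sides at ωB97M-V/def2-TZVP//B3LYP-D3(BJ)/def2-SVP in the gas phase: the methoxy member, -69.0 kcal/mol, and the ethoxy member, -68.9 kcal/mol, about the same; the methoxymethyl member, -60.3 kcal/mol; the isopropyl member, -59.1 kcal/mol, and the cyclopropyl member, -59.0 kcal/mol, and the methyl member, -58.1 kcal/mol, about the same. Does the reaction energy go along with the barrier here?

Among the six members, in every pair that differs in both, the lower barrier in electronic energy above the separated molecules at ωB97M-V/def2-TZVP//B3LYP-D3(BJ)/def2-SVP in the gas phase goes with the lower reaction energy between the separate, relaxed molecules of the two sides; in one further pair the barrier differs though the reaction energy does not.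

Next comes the transition state itself. By bond order is meant the Wiberg bond order in the IAO basis, by charge the IAO charge, at B3LYP-D3(BJ)/def2-SVP. The transition state is early in all six members. Two distances are worth reading there, one for each bond that forms. Take the bond between C7 and C8, the carbon that bears the varied group. In rising order of the length of C7-C8 at the transition state: the ethoxy member, 2.20 Å, and the methoxy member, 2.20 Å, about the same; the cyclopropyl member, 2.26 Å, and the methyl member, 2.27 Å, and the methoxymethyl member, 2.28 Å, and the isopropyl member, 2.29 Å, about the same. The other new bond joins N9 to C3, the carbon with the hydrogen. In rising order of the length of N9-C3 at the transition state: the methoxymethyl member, 2.30 Å, and the isopropyl member, 2.31 Å, and the methyl member, 2.31 Å, and the cyclopropyl member, 2.33 Å, about the same; the ethoxy member, 2.47 Å, and the methoxy member, 2.48 Å, about the same. Does the N9-C3 distance go along with the barrier?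

Among the six members, in every pair that differs in both, the lower barrier in electronic energy above the separated molecules at ωB97M-V/def2-TZVP//B3LYP-D3(BJ)/def2-SVP in the gas phase goes with the longer N9-C3 distance at the transition state; in four further pairs the barrier differs though that distance does not.

Last come the charges, read at the two carbons of the drawn triple bond. C3 carries the hydrogen in every member. In rising order of the charge on C3 at the transition state: the ethoxy member, -0.37 e, and the methoxy member, -0.37 e, about the same; the cyclopropyl member, -0.27 e, and the isopropyl member, -0.26 e, and the methyl member, -0.26 e, and the methoxymethyl member, -0.25 e, about the same. C8 carries the group that varies, and here we go through the three kinds in turn. With oxygen directly on C8, the calculation finds C8 with a charge of 0.11 e at the transition state of the methoxy member and C8 with a charge of 0.11 e at the transition state of the ethoxy member. With a group of carbon and hydrogen alone, the optimised structures have C8 with a charge of -0.05 e at the transition state of the methyl member, C8 with a charge of -0.07 e at the transition state of the isopropyl member and C8 with a charge of -0.06 e at the transition state of the cyclopropyl member. The third kind shows C8 with a charge of -0.09 e at the transition state of the methoxymethyl member. Does the charge on C8 go along with the barrier?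

Among the six members, in eight of the ten pairs that differ in both, the lower barrier in electronic energy above the separated molecules at ωB97M-V/def2-TZVP//B3LYP-D3(BJ)/def2-SVP in the gas phase goes with the more positive charge on C8 at the transition state, in the other two with the more negative; in two further pairs the barrier differs though that charge does not.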